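In `C[C:5]1=[C:11](c2ccncc2)[CH2:9][CH:2]=[CH:10][CH2:7]1` the reacting carbons are C9 and C7, the two methylene carbons of the ring. C9 carries H9 and is bonded to C11, which bears a pyridine ring attached through the carbon opposite its nitrogen. C7 carries H7 and is bonded to C5, which bears a methyl group. The other neighbours of C9 and C7 are C2 and C10, joined to each other by a double bond.

What stands on the other side of the arrow? Two molecules: `C[c:5]1[c:11](-c2ccncc2)[cH:9][cH:2][cH:10][cH:7]1`, a benzene ring with the methyl group on C5 and the pyridine ring on C11, and `[H][H]`, dihydrogen.

As drawn, from left to right, this step is a loss of dihydrogen from a cyclohexa-1,4-diene to an arene.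

Which bonds are new, and which are gone? H9-H7 is the new bond, joining one hydrogen from each methylene carbon. H9-C9 breaks and C7-H7 breaks, and C9 and C7 each keep one hydrogen.

What becomes of the carbon ring? C9-C11, C9-C2, C5-C7 and C7-C10 are single bonds in the diene and gain double-bond character in the benzene ring of the product. C11-C5 and C10-C2 stand as double bonds in the diene and as bonds of the benzene ring in the product.

One set of geometries, optimised at B3LYP-D3(BJ)/def2-SVP, serves both levels; each reaction energy is taken between the separate, relaxed molecules of the two sides; electronic energies in the gas phase are used throughout.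

From B3LYP-D3(BJ)/def2-SVP to B3LYP-D3(BJ)/def2-TZVP this step's reaction energy goes from -1.0 kcal/mol to -2.9 kcal/mol, a shift of -1.9 kcal/mol.

In this class, with 117 steps counted, the same change of level shifts the reaction energy by -1.9 kcal/mol in the median, by -2.1 kcal/mol to -1.6 kcal/mol in eight of ten; among those counted, this step lies inside that span.

For a further step in this class, the estimate of the reaction energy at B3LYP-D3(BJ)/def2-TZVP is the value at B3LYP-D3(BJ)/def2-SVP less 1.9 kcal/mol; 0.3 kcal/mol is the margin (how far that span reaches from its median); that margin is on the change of level alone.

Worked on this step, -1.0 kcal/mol less 1.9 kcal/mol makes -2.9 kcal/mol: the value at B3LYP-D3(BJ)/def2-TZVP, to the tenth.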